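`CO[C:6]1=[C:4](OC)[CH2:2][C:9](=O)[O:7][CH2:5]1>>CO[C:6]([C:4](OC)=[CH2:2])=[CH2:5].O=[C:9]=[O:7]`

`CO[C:6]1=[C:4](O[Si](C)(C)C)[CH2:2][C:9](=O)[O:7][CH2:5]1>>CO[C:6]([C:4](O[Si](C)(C)C)=[CH2:2])=[CH2:5].O=[C:9]=[O:7]`

One class holds both reactions shown: taken from left to right as drawn, either one is a retro-hetero-Diels-Alder loss of carbon dioxide from a 3,6-dihydro-2-pyranone to a diene.

In the methoxy member and the trimethylsiloxy member alike, the left-hand side is one molecule with a six-membered ring that holds one ring oxygen and carries a carbonyl group. Its ring atoms run C2, C9, O7, C5, C6, C4, and C6 bears a methoxy group on both sides of each reaction. The right-hand side of each reaction is two molecules: an open-chain diene with C2 and C5 as its methylene ends, and carbon dioxide, built from C9, O7 and the carbonyl oxygen.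

C2-C9 breaks and C5-O7 breaks. C4-C6 drops to a single bond. C2-C4 rises to a double bond, C6-C5 rises to a double bond, and O7-C9 rises to a double bond.

The one group that is changed stands on C4, bonded through its oxygen: a methoxy group in the methoxy member, a trimethylsiloxy group in the trimethylsiloxy member. It stays on C4 on the right-hand side. C4 is thus itself an atom whose bonds change, double to C6 on the left-hand side and double to C2 on the right-hand side. C4 is bonded to C2, which is bonded to C9 on the left-hand side alone.

Right-hand side less left-hand side, taken between the separate, relaxed molecules of the two sides: that is either member's reaction energy; the structures of reactants and products were optimised once, at B3LYP-D3(BJ)/def2-SVP, and both levels use them; lower means more negative or less positive, and a lower member is named only where the two differ by more than 1.0 kcal/mol; the four reaction energies are electronic energies, computed for the gas phase. For the reaction energy at B3LYP-D3(BJ)/def2-SVP the calculation returns -6.0 kcal/mol for the methoxy member and -2.1 kcal/mol for the trimethylsiloxy member: a difference of 3.9 kcal/mol, and the methoxy member lies lower. The methoxy member's reaction energy at ωB97M-V/def2-TZVP amounts to -7.2 kcal/mol, the trimethylsiloxy member's to -3.7 kcal/mol; the difference comes to 3.5 kcal/mol, and the lower value belongs to the methoxy member. Subtracting the methoxy member's reaction energy from the trimethylsiloxy member's gives the energy of a formal exchange: the trimethylsiloxy member's reaction forwards, the methoxy member's backwards. On going from B3LYP-D3(BJ)/def2-SVP to ωB97M-V/def2-TZVP the reaction energy of the methoxy member shifts by -1.2 kcal/mol, the one of the trimethylsiloxy member by -1.6 kcal/mol; with its sign, the difference is +3.9 kcal/mol before and +3.5 kcal/mol after the change, 0.4 kcal/mol apart. The count for this class covers 387 pairs built from 306 reactions: by size, reaction energies shift by 1.3 kcal/mol in the median and differences change by 0.4 kcal/mol; eight in ten differences change by no more than 1.2 kcal/mol; ranking is possible at B3LYP-D3(BJ)/def2-SVP for 285 pairs: at ωB97M-V/def2-TZVP the ranking comes out the same in 254, opposite in none, too close to call in 31; this pair was itself counted. In the case of one more pair from this class, no correction is applied: the difference at B3LYP-D3(BJ)/def2-SVP is taken over at ωB97M-V/def2-TZVP, and eight times out of ten that misses by 1.2 kcal/mol or less; the lower member stays the lower in 254 of 285 pairs that can be ranked; for a single reaction energy the median shift is 1.3 kcal/mol, two times the difference's 0.4 kcal/mol or more; whether either level is right in itself, these counts do not say. For this pair the rule is off by 0.4 kcal/mol, a miss within the 1.2 kcal/mol that covers eight pairs in ten; the methoxy member stays the lower member, at B3LYP-D3(BJ)/def2-SVP and at ωB97M-V/def2-TZVP.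

How often such an estimate holds was counted on some computed cases of the class; for further cases it may hold less often.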